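Which bonds, named by their atom labels, have to be broken and made to take `N#CC[C:3]1(CC#N)[CH2:2][C:9](=O)[CH2:5]1>>N#CC[C:3](CC#N)=[CH2:5].O=[C:9]=[CH2:2]` from left to right, and what sits at the reacting atoms? The step drawn here, read from left to right, is a [2+2] cycloreversion of a cyclobutanone to a ketene and an alkene. C2-C3 and C5-C9 break, and neither product holds a bond between those pairs of atoms. No new bond links atoms that stand apart on the left: C2-C9 rises to a double bond, and C3-C5 rises to a double bond. The reactant `N#CC[C:3]1(CC#N)[CH2:2][C:9](=O)[CH2:5]1` has a four-membered carbon ring with one ketone carbonyl. C9 is the carbonyl carbon and carries the oxygen, and it is bonded to the methylene carbons C2 and C5, each of which bears two hydrogens. C3 is bonded to C2 and C5 and carries two cyanomethyl groups. A methylene carbon stands between C3 and each cyano group. In the alkene `[CH2:5]=[C:3](CC#N)CC#N`, C5 is the methylene end and C3 is the substituted alkene carbon. In the ketene `[CH2:2]=[C:9]=O`, C2 is the methylene end, and C9 stands between C2 and the oxygen with a double bond on each side. Reaction energies are differences between the separate, relaxed molecules of the two sides; one set of geometries, optimised at B3LYP-D3(BJ)/def2-SVP, serves both levels; the energies are electronic, in the gas phase. The reaction energy of this step is 24.6 kcal/mol at M06-2X/def2-TZVP, 27.2 kcal/mol at ωB97M-V/def2-TZVP: the reaction energy shifts by +2.6 kcal/mol. For this class (53 counted steps), the same change of level shifts the reaction energy by +2.3 kcal/mol in the median, by +2.0 kcal/mol to +2.7 kcal/mol in eight of ten; this step is among those counted and lies inside that span. Given a further step of the class, add 2.3 kcal/mol to its reaction energy at M06-2X/def2-TZVP to estimate the one at ωB97M-V/def2-TZVP, with a margin of 0.4 kcal/mol (how far that span reaches from its median); that margin is on the change of level alone. Applied to this step, the rule turns 24.6 kcal/mol into 26.9 kcal/mol (plus 2.3 kcal/mol); at ωB97M-V/def2-TZVP the calculation gives 27.2 kcal/mol; the two values lie 0.3 kcal/mol apart, inside the margin; taken over unchanged, the value at M06-2X/def2-TZVP would lie 2.6 kcal/mol from the one at ωB97M-V/def2-TZVP.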